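Start with the drawing: `COC(=O)[N:7]=[N+:6]=[N-:9].COCC[C:2]#[CH:4]>>COCC[c:2]1[n:7](C(=O)OC)[n:6][n:9][cH:4]1`. The azide `COC(=O)[N:7]=[N+:6]=[N-:9]` carries its methyl ester group on N7, and N7 is the nitrogen that bonds to C2 of the alkyne. The alkyne is terminal: C4 carries a hydrogen, and C2 carries a methylene. Two bonds form, N7-C2 and N9-C4. Each product is drawn with a new ring of five atoms.

The alkyne comes in two versions, `[CH:4]#[C:2]CCOC` and `[CH:4]#[C:2]Cc1ccoc1`. They differ in what stands on the methylene at C2: a methoxymethyl group in one, a 3-furyl ring in the other. The changed group touches no reacting atom, only a neighbour of one.

From the structures one would expect the changed group to be unable to conjugate with the triple bond. The forecaster reasoned that its influence would be only inductive and small. The forecaster judged the pull of the 3-furyl ring and the pull of the ether oxygen to be of comparable size and to act in the same sense. It argued that these two effects would largely cancel in the comparison. The forecaster pictured a weak contact between the 3-furyl ring and the ester group of the azide, which would give that member a small stabilization at the transition state. The forecaster expected the 3-furyl member to sit marginally below the methoxymethyl member, and it expected the two barriers to count as effectively the same.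

The level here is ωB97M-V/def2-TZVP//B3LYP-D3(BJ)/def2-SVP in the gas phase and the kind of energy electronic energy, save where another is named; a barrier is measured from the separated molecules. The blind forecast that the two barriers would come out about the same does not hold: the barrier in electronic energy above the separated molecules at ωB97M-V/def2-TZVP//B3LYP-D3(BJ)/def2-SVP in the gas phase for the 3-furyl member, 18.5 kcal/mol, is lower than that for the methoxymethyl member, 19.8 kcal/mol. Now the size of the gap: the blind forecast of 0.6 kcal/mol for the gap between the two barriers in electronic energy above the separated molecules at ωB97M-V/def2-TZVP//B3LYP-D3(BJ)/def2-SVP in the gas phase came out 0.7 kcal/mol too small. With the 3-furyl ring in place of the methoxymethyl group, the barrier in electronic energy above the separated molecules at ωB97M-V/def2-TZVP//B3LYP-D3(BJ)/def2-SVP in the gas phase of the 3-furyl member lies 1.3 kcal/mol below that of the methoxymethyl member.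

Next come the transition states themselves, and here by bond order is meant the Wiberg bond order in the IAO basis, by charge the IAO charge, at B3LYP-D3(BJ)/def2-SVP. The transition state is early in both members. The bonds to ask about are the new ones. The one at C2, the carbon whose methylene bears the changed group, is N7-C2; then comes N9-C4 at the terminal carbon, and with them the charges on those four atoms. Across the pair, the two members are about the same in the share of its change in bond order that N7-C2 has made, the share of its change in bond order that N9-C4 has made, the charge on N7, the charge on N9, the charge on C2 and the charge on C4, all at the transition state.

The step ends at `COCCc1cnnn1C(=O)OC` and `COC(=O)n1nncc1Cc1ccoc1`, and here the reaction energy in electronic energy between the separate, relaxed molecules of the two sides at ωB97M-V/def2-TZVP//B3LYP-D3(BJ)/def2-SVP in the gas phase for the 3-furyl member, -68.1 kcal/mol, is lower than that for the methoxymethyl member, -66.5 kcal/mol. Back at the two barriers, the barrier in electronic energy above the separated molecules at B3LYP-D3(BJ)/def2-SVP in the gas phase for the 3-furyl member, 10.8 kcal/mol, is lower than that for the methoxymethyl member, 12.1 kcal/mol.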